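In the azide `C[N:8]=[N+:7]=[N-:6]` a methyl group stands on N8, and N6 is the bare terminal nitrogen. In the alkene `C[C:9](C)=[CH:4]Oc1ccccc1`, C4 carries a hydrogen and a phenoxy group, while C9 carries two methyl groups. The reaction as drawn is `C[N:8]=[N+:7]=[N-:6].C[C:9](C)=[CH:4]Oc1ccccc1>>C[N:8]1[N:7]=[N:6][C:9](C)(C)[C@H:4]1Oc1ccccc1`.

As drawn, from left to right, this step is a 1,3-dipolar cycloaddition of an azide to an alkene.

Two bonds form, N8-C4 and N6-C9. N8-N7 drops to a single bond, and C4-C9 drops to a single bond. The product holds a ring of five atoms, with the phenoxy group on one ring carbon and both methyl groups on the other.

What should such a step cost? The forecaster reasoned that the phenoxy group on C4 would push electron density onto C9. It reasoned that the two methyl groups would support partial positive character at C9. The phenoxy oxygen should lower the barrier through its donor effect. Pyramidalizing the fully substituted C9 should cost some energy. The forecaster expected a barrier somewhat below that of an unactivated alkene with methyl azide, and it expected one above that of a lean terminal enol ether.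

What should the step release? The forecaster reasoned that trading two pi bonds for two sigma bonds would make the step clearly downhill. It expected the lost conjugation between the oxygen lone pair and the alkene to trim that gain a little. Compression at the quaternary C9 should trim it further.

How high is the step? Unless something else is named, barriers are counted from the separated molecules and given in electronic energy, in the gas phase, at ωB97M-V/def2-TZVP//B3LYP-D3(BJ)/def2-SVP. The calculation gives a barrier that comes to 20.9 kcal/mol in electronic energy above the separated molecules at ωB97M-V/def2-TZVP//B3LYP-D3(BJ)/def2-SVP in the gas phase. The blind forecast of 20.0 kcal/mol for the barrier in electronic energy above the separated molecules at ωB97M-V/def2-TZVP//B3LYP-D3(BJ)/def2-SVP in the gas phase proved 0.9 kcal/mol too low, which counts as a hit.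

From where is that climb counted? The two partners also form a complex, and that zero yields a barrier that comes to 26.7 kcal/mol in electronic energy above the complex of the two partners at ωB97M-V/def2-TZVP//B3LYP-D3(BJ)/def2-SVP in the gas phase.

How far apart do the two zeros lie at the level of the geometries? Counted from the complex of the two partners the barrier in electronic energy at B3LYP-D3(BJ)/def2-SVP in the gas phase is 7.9 kcal/mol higher than counted from the separated molecules. The depth of the complex is no sharp number here: in a double-zeta basis close partners borrow each other's basis functions, and that lowers both the complex and the transition state by a few kcal/mol against the separated molecules.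

What does the method change on unchanged geometries? On the geometries optimised at B3LYP-D3(BJ)/def2-SVP, the saddle point's and those of the minima on both sides, the barrier in electronic energy above the separated molecules in the gas phase comes to 14.1 kcal/mol at B3LYP-D3(BJ)/def2-SVP, 18.2 kcal/mol at M06-2X/6-31G(d), 18.6 kcal/mol at ωB97X-D/def2-SVP and 20.9 kcal/mol at ωB97M-V/def2-TZVP. Set against the geometry's own level, from B3LYP-D3(BJ)/def2-SVP to M06-2X/6-31G(d)//B3LYP-D3(BJ)/def2-SVP the barrier, counted from the separated molecules, rises by 4.1 kcal/mol; both barriers are in electronic energy in the gas phase. The second comparison reads in the same way: from B3LYP-D3(BJ)/def2-SVP to ωB97X-D/def2-SVP//B3LYP-D3(BJ)/def2-SVP the barrier, counted from the separated molecules, rises by 4.5 kcal/mol; both barriers are in electronic energy in the gas phase.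

A surrounding continuum comes last. Going from the gas phase to a conductor-like polarizable continuum model of toluene at B3LYP-D3(BJ)/def2-SVP, in electronic energy, moves the barrier, counted from the separated molecules, by 0.9 kcal/mol: the two values count as about the same. The second model of that medium gives this result: going from the gas phase to the SMD (solvation model based on density) continuum model of toluene at B3LYP-D3(BJ)/def2-SVP, in electronic energy, moves the barrier, counted from the separated molecules, by 0.4 kcal/mol: the two values count as about the same. For the other medium, going from the gas phase to a conductor-like polarizable continuum model of acetonitrile at B3LYP-D3(BJ)/def2-SVP, in electronic energy, raises the barrier, counted from the separated molecules, by 1.6 kcal/mol. With its second model, going from the gas phase to the SMD (solvation model based on density) continuum model of acetonitrile at B3LYP-D3(BJ)/def2-SVP, in electronic energy, moves the barrier, counted from the separated molecules, by 0.1 kcal/mol: the two values count as about the same.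

Where does the step lead? The path ends with a reaction energy of -29.1 kcal/mol in electronic energy between the minima at the two ends of the path at ωB97M-V/def2-TZVP//B3LYP-D3(BJ)/def2-SVP in the gas phase. The geometry's own level yields a reaction energy of -22.3 kcal/mol in electronic energy between the minima at the two ends of the path at B3LYP-D3(BJ)/def2-SVP in the gas phase. The two sides show a reaction energy of -35.5 kcal/mol in electronic energy between the separate, relaxed molecules of the two sides at ωB97M-V/def2-TZVP//B3LYP-D3(BJ)/def2-SVP in the gas phase. The blind forecast of -28.0 kcal/mol for the reaction energy in electronic energy between the separate, relaxed molecules of the two sides at ωB97M-V/def2-TZVP//B3LYP-D3(BJ)/def2-SVP in the gas phase proved 7.5 kcal/mol too high.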